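One group differs between the two ketones. `C[C:6](=[O:5])COC(C)C` is the isopropoxy member, with the isopropoxy group on the methylene carbon attached to C6, and `CC(=O)CCC#N` is the cyanomethyl member, with the cyanomethyl group on that same methylene carbon. The reaction, drawn for the isopropoxy member, is `[CH3:2][OH:8].CC(C)OC[C:6](C)=[O:5]>>[CH2:2]=[O:8].CC(C)OC[C@H:6](C)[OH:5]`. Methanol hands two hydrogens to the ketone and leaves as formaldehyde: H2-C6 and H8-O5 form, while H2-C2 and O8-H8 break. The changed group stands on none of the reacting atoms; its carbon is a neighbour of C6. Two things have to be known before anything is claimed. Does this change alter the height of the barrier? And does it alter the bonds at the transition state?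

The height comes first, and it needs a convention: the level is ωB97M-V/def2-TZVP//B3LYP-D3(BJ)/def2-SVP in the gas phase and the energies are given in electronic energy, unless something else is named; a barrier is counted from the separated molecules. For this pair, from the isopropoxy member to the cyanomethyl member the barrier in electronic energy above the separated molecules at ωB97M-V/def2-TZVP//B3LYP-D3(BJ)/def2-SVP in the gas phase goes up by 1.4 kcal/mol, from 31.2 kcal/mol to 32.6 kcal/mol.

What has to be known next is where the atoms stand at the saddle point. For how far each bond has come, the bond orders are of Wiberg's kind, in the IAO basis, at B3LYP-D3(BJ)/def2-SVP. The group stands next to C6, and the bonds to ask about now are those of H2, the hydrogen arriving at C6. The optimised structures have H2-C6 at 1.35 Å and H8-O5 at 1.15 Å and H2-C2 at 1.33 Å and O8-H8 at 1.24 Å at the transition state of the isopropoxy member, and H2-C6 at 1.35 Å and H8-O5 at 1.19 Å and H2-C2 at 1.36 Å and O8-H8 at 1.19 Å at the transition state of the cyanomethyl member. Do the members really differ at the carbon ends of the transfer? The two members are about the same in the H2-C6 distance, the H2-C2 distance, the share of its change in bond order that H2-C6 has made, the share of its change in bond order that H8-O5 has made, the share of its change in bond order that H2-C2 has made and the share of its change in bond order that O8-H8 has made, all at the transition state.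

That leaves H8, passing between the two oxygens. Where does it stand? H8-O5 at the transition state of the isopropoxy member, 1.15 Å, is shorter than that bond at the transition state of the cyanomethyl member, 1.19 Å. Turning to O8, O8-H8 at the transition state of the isopropoxy member, 1.24 Å, is longer than that bond at the transition state of the cyanomethyl member, 1.19 Å.

How do the bonds stand within each member? At the transition state of the isopropoxy member, H8-O5 and O8-H8 are about equally far along, and H2-C2 and H2-C6 are about equally far along at the transition state of the isopropoxy member. For the other member, at the transition state of the cyanomethyl member, H2-C6, H8-O5, H2-C2 and O8-H8 are about equally far along. And where on the path do the saddle points lie? The transition state is central in both members.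

Where does the step end? The reaction energy in electronic energy between the separate, relaxed molecules of the two sides at ωB97M-V/def2-TZVP//B3LYP-D3(BJ)/def2-SVP in the gas phase for the cyanomethyl member, 7.7 kcal/mol, is higher than that for the isopropoxy member, 5.4 kcal/mol.

One last question remains: how much does the barrier gap depend on the method? The barrier in electronic energy above the separated molecules at B3LYP-D3(BJ)/def2-SVP in the gas phase for the isopropoxy member, 22.0 kcal/mol, is lower than that for the cyanomethyl member, 23.3 kcal/mol.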